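`C[C:1](C)=[C:8](N)[CH:6]=[O:9]`

The bonds to make and to rework are C1-O9, C8-C1, C8-C6 and C6-O9, and the step runs `C[C:1](C)=[C:8](N)[CH:6]=[O:9]>>C[C:1]1(C)[O:9][CH:6]=[C:8]1N`. A carbon-oxygen bond forms, a carbon-carbon single bond becomes a double bond, a carbon-carbon double bond becomes a single bond and a carbon-oxygen double bond becomes a single bond: this pattern the step shares with the other members of its class, steps that start from one molecule, all from a public data set, all recomputed alike. In the steps of one class the same bonds change and the same ones share an atom; the members have at most 9 non-hydrogen atoms.

The starting molecule is an open-chain aldehyde, with C6 as its carbonyl carbon and O9 as its oxygen. C6 carries one hydrogen and is tied to C8, one end of a carbon-carbon double bond. C8 also carries an amino group, and C1, the other end of that double bond, carries two methyl groups. C1 and O9 stand three bonds apart along the chain, through C8 and C6. C1-O9 forms, joining the two ends of that chain. C8-C1 drops to a single bond. C8-C6 rises to a double bond, and C6-O9 drops to a single bond. At the saddle point the reacting atoms form a ring of four atoms. The product `C[C:1]1(C)[O:9][CH:6]=[C:8]1N` is new in its ring of four atoms, three carbons and one oxygen. In it C1 bears O9, C8 and both methyl groups, O9 is an ether oxygen between C1 and C6, and the double bond lies between C6 and C8, with the hydrogen on C6 and the amino group on C8.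

Barriers from the minimum at the reactant end of the path, in electronic energy, in the gas phase, on geometries optimised at B3LYP-D3(BJ)/def2-SVP. 52.6 kcal/mol at M06-2X/def2-TZVP, 49.7 kcal/mol at ωB97M-V/def2-TZVP: this step's barrier moves by -2.9 kcal/mol between the two. Eight of ten of the 123 steps of its class computed alike show a move between -3.0 kcal/mol and -2.0 kcal/mol, with a median of -2.5 kcal/mol: this step lies inside that span. What carries over to a next step computed alike is the barrier at M06-2X/def2-TZVP plus the class's median, with an allowance of 0.5 kcal/mol, as an estimate of the barrier at ωB97M-V/def2-TZVP: eight of ten or more of the counted steps lay inside. With nothing added this step's barriers at M06-2X/def2-TZVP and at ωB97M-V/def2-TZVP lie 2.9 kcal/mol apart; with the median added the sum reads 50.1 kcal/mol and misses by 0.4 kcal/mol: within the allowance. This step belongs to the 123 steps counted.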